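In the reaction as drawn, `C[N+:6]([C-:4](c1ccc([N+](=O)[O-])cc1)[CH:5]=[CH2:1])=[CH2:3]>>C[N:6]1[C:4](c2ccc([N+](=O)[O-])cc2)=[CH:5][CH2:1][CH2:3]1`, the nitrogen N6 bears a methyl group and the carbon C4 bears a phenyl ring with a nitro group in the para position. The step drawn here, read from left to right, is a 1,5-electrocyclisation of a C-vinyl azomethine ylide.

On the reactant side stands an open-chain molecule. N6 is joined to C4 by a single bond and to the methylene end C3 by a double bond, and it carries a formal positive charge. C4 carries a formal negative charge and is also joined to C5, the inner carbon of a vinyl group whose methylene end is C1. C5 bears one hydrogen, and C3 and C1 each bear two hydrogens and no other group.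

The product is a five-membered ring with one nitrogen atom and four carbon atoms. Its ring runs N6, C4, C5, C1, C3 and back to N6. One bond forms, the new bond C3-C1, which joins the two methylene ends. No bond breaks outright in the drawing. N6-C3 drops to a single bond, and so does C5-C1, while C4-C5 rises to a double bond. That double bond lies inside the ring, with C4 carrying both the ring nitrogen N6 and the nitro-bearing phenyl ring. N6 and C4 bear no formal charge on the product side.

All energies are electronic energies in the gas phase; both levels are run on one set of geometries, from B3LYP-D3(BJ)/def2-SVP; each reaction energy is taken between the reactant and the product, each at its lowest located minimum. This step's reaction energy is -36.8 kcal/mol at B3LYP-D3(BJ)/def2-SVP and -45.5 kcal/mol at ωB97M-V/def2-TZVP, a shift of -8.7 kcal/mol. Within the class, over 124 counted steps, the median shift is -6.4 kcal/mol and eight of ten fall between -8.1 kcal/mol and -3.9 kcal/mol; this step, one of those counted, lies under that span. For a further step in this class, take 6.4 kcal/mol off the value at B3LYP-D3(BJ)/def2-SVP, and the result estimates its reaction energy at ωB97M-V/def2-TZVP, with a margin of 2.5 kcal/mol (how far the span above reaches from its median); the margin tells how well the one level can stand in for the other in this class, not how accurate either is. Applied to this step, the rule turns -36.8 kcal/mol into -43.2 kcal/mol (less 6.4 kcal/mol); at ωB97M-V/def2-TZVP the calculation gives -45.5 kcal/mol; 2.3 kcal/mol apart, inside the margin; a step beyond the span's end nearer the median can still lie inside the margin, which is the span's longer side.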